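Start with the bonds. In `C1CCN(/[CH:2]=[CH:7]/[CH:1]=[CH:6]\[CH:9]=[CH2:4])C1` the chain of six carbons runs from C2, which carries the pyrrolidine nitrogen, through C7, C1, C6 and C9 to the methylene end C4. To reach `C1CCN([C@@H:2]2[CH2:4][CH:9]=[CH:6][CH:1]=[CH:7]2)C1`, C4-C2 forms, and that one new bond makes a six-membered carbocycle. What happens to the three double bonds of the chain? C4-C9 drops to a single bond, C6-C1 drops to a single bond, and C7-C2 drops to a single bond. Between them, C9-C6 rises to a double bond and C1-C7 rises to a double bond. You can read all of that off the drawings, and nothing breaks.

What the drawings leave open is the height of the climb. How high is the barrier, and how does the number depend on the level that is asked for it? Before any energy you need the convention: the level is B3LYP-D3(BJ)/def2-SVP in the gas phase and the energies are given in electronic energy, unless something else is named; a barrier is counted from the reactant at its lowest located minimum. The saddle point and the minima on both sides were optimised there, and every other level is a single point on those geometries.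

Take the shifts now, one level at a time. What does the dispersion term do? In the calculation, at B3LYP-D3(BJ)/def2-SVP, in electronic energy, the D3(BJ) dispersion term lowers the barrier, counted from the reactant at its lowest located minimum, by 3.5 kcal/mol. And a change of basis set under the same name? Here, set against B3LYP-D3(BJ)/def2-SVP, B3LYP-D3(BJ)/def2-TZVP//B3LYP-D3(BJ)/def2-SVP moves the barrier, counted from the reactant at its lowest located minimum, by 0.6 kcal/mol, which counts as about the same, both in electronic energy in the gas phase. Next you turn to another name: set against B3LYP-D3(BJ)/def2-SVP, M06-2X/def2-TZVP//B3LYP-D3(BJ)/def2-SVP raises the barrier, counted from the reactant at its lowest located minimum, by 1.9 kcal/mol, both in electronic energy in the gas phase. Two levels remain. For one of them, set against B3LYP-D3(BJ)/def2-SVP, PBE0-D3(BJ)/def2-SVP//B3LYP-D3(BJ)/def2-SVP lowers the barrier, counted from the reactant at its lowest located minimum, by 1.1 kcal/mol, both in electronic energy in the gas phase. For the other, set against B3LYP-D3(BJ)/def2-SVP, PBE0-D3(BJ)/def2-TZVP//B3LYP-D3(BJ)/def2-SVP moves the barrier, counted from the reactant at its lowest located minimum, by 0.8 kcal/mol, which counts as about the same, both in electronic energy in the gas phase.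

Now you are ready for the barriers themselves, in that same order of levels: on the geometries optimised at B3LYP-D3(BJ)/def2-SVP, the saddle point's and those of the minima on both sides, the barrier in electronic energy above the reactant at its lowest located minimum in the gas phase comes to 27.8 kcal/mol at B3LYP-D3(BJ)/def2-SVP, 31.3 kcal/mol at B3LYP/def2-SVP, 28.5 kcal/mol at B3LYP-D3(BJ)/def2-TZVP, 29.7 kcal/mol at M06-2X/def2-TZVP, 26.7 kcal/mol at PBE0-D3(BJ)/def2-SVP and 27.1 kcal/mol at PBE0-D3(BJ)/def2-TZVP.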